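Start with what sits on the reacting atoms, here in the reaction as drawn: `[CH:7]#[N+:9][CH2-:4].COC(=O)OC[C:3]#[CH:2]>>COC(=O)OC[C:3]1=[CH:2][CH:7]=[N:9][CH2:4]1`. In the nitrile ylide, C7 carries one hydrogen and a triple bond to the positively charged N9. C4, on the other side of N9, is a methylene end with the formal negative charge. On the alkyne, C2 is the terminal carbon with its hydrogen, and C3 bears a methylene tied through oxygen to the carbonate group. Which bonds must you make? The new bonds are C7-C2 and C4-C3. The product as drawn holds a five-membered ring.

As drawn, from left to right, this step is a 1,3-dipolar cycloaddition of a nitrile ylide to an alkyne.

What would a forecaster make of this, working blind? The forecaster reasoned that the ylide was the high-energy partner with a small gap between its frontier orbitals. It expected even an alkyne with no conjugating activator to react readily. The forecaster judged that the carbonate would act only mildly across the methylene. The forecaster pictured the barrier as set mostly by bending the linear dipole. The forecaster thought that a triple bond and a dipole would be traded for two new carbon-carbon single bonds and two double bonds. It expected a strongly negative reaction energy from that trade.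

So how high is the barrier? You need a convention to answer that: the level is ωB97M-V/def2-TZVP//B3LYP-D3(BJ)/def2-SVP in the gas phase and the energies are given in electronic energy, unless something else is named; a barrier is counted from the separated molecules. The calculation finds a 6.8 kcal/mol barrier in electronic energy above the separated molecules at ωB97M-V/def2-TZVP//B3LYP-D3(BJ)/def2-SVP in the gas phase. The blind forecast of 9.0 kcal/mol for the barrier in electronic energy above the separated molecules at ωB97M-V/def2-TZVP//B3LYP-D3(BJ)/def2-SVP in the gas phase was 2.2 kcal/mol too high.

But where do you start counting? Let the two partners settle into their complex, and the same saddle point stands at a 12.2 kcal/mol barrier in electronic energy above the complex of the two partners at ωB97M-V/def2-TZVP//B3LYP-D3(BJ)/def2-SVP in the gas phase. Between the two zeros, counted from the complex of the two partners the barrier in electronic energy at B3LYP-D3(BJ)/def2-SVP in the gas phase is 7.1 kcal/mol higher than counted from the separated molecules. Keep basis-set superposition in mind: with a double-zeta basis, partners that sit close use each other's basis functions, so the complex and the saddle point both come out a few kcal/mol too low relative to the separated molecules.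

Now, what does the method do to this one saddle point? Keeping the structures of the saddle point and of the minima on both sides as B3LYP-D3(BJ)/def2-SVP gave them, the barrier in electronic energy above the separated molecules in the gas phase is 4.4 kcal/mol at B3LYP-D3(BJ)/def2-SVP, 5.7 kcal/mol at B3LYP-D3(BJ)/def2-TZVP, 6.6 kcal/mol at ωB97X-D/def2-SVP, 8.0 kcal/mol at ωB97X-D/def2-TZVP and 6.8 kcal/mol at ωB97M-V/def2-TZVP. Step by step, set against B3LYP-D3(BJ)/def2-SVP, B3LYP-D3(BJ)/def2-TZVP//B3LYP-D3(BJ)/def2-SVP raises the barrier, counted from the separated molecules, by 1.3 kcal/mol, both in electronic energy in the gas phase. Next, set against B3LYP-D3(BJ)/def2-SVP, ωB97X-D/def2-SVP//B3LYP-D3(BJ)/def2-SVP raises the barrier, counted from the separated molecules, by 2.2 kcal/mol, both in electronic energy in the gas phase. And set against B3LYP-D3(BJ)/def2-SVP, ωB97X-D/def2-TZVP//B3LYP-D3(BJ)/def2-SVP raises the barrier, counted from the separated molecules, by 3.6 kcal/mol, both in electronic energy in the gas phase.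

What happens if you surround the molecules with a continuum? Going from the gas phase to a conductor-like polarizable continuum model of acetonitrile at B3LYP-D3(BJ)/def2-SVP, in electronic energy, raises the barrier, counted from the separated molecules, by 1.3 kcal/mol, and going from the gas phase to the SMD (solvation model based on density) continuum model of acetonitrile at B3LYP-D3(BJ)/def2-SVP, in electronic energy, moves the barrier, counted from the separated molecules, by 0.9 kcal/mol, which counts as about the same. Going from the gas phase to a conductor-like polarizable continuum model of toluene at B3LYP-D3(BJ)/def2-SVP, in electronic energy, moves the barrier, counted from the separated molecules, by 0.8 kcal/mol, which counts as about the same, and going from the gas phase to the SMD (solvation model based on density) continuum model of toluene at B3LYP-D3(BJ)/def2-SVP, in electronic energy, moves the barrier, counted from the separated molecules, by 0.4 kcal/mol, which counts as about the same.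

Where does the step lead, then? The path ends with a reaction energy of -92.3 kcal/mol in electronic energy between the minima at the two ends of the path at ωB97M-V/def2-TZVP//B3LYP-D3(BJ)/def2-SVP in the gas phase. The path also shows a reaction energy of -87.9 kcal/mol in electronic energy between the minima at the two ends of the path at B3LYP-D3(BJ)/def2-SVP in the gas phase. The step has a reaction energy of -97.9 kcal/mol in electronic energy between the separate, relaxed molecules of the two sides at ωB97M-V/def2-TZVP//B3LYP-D3(BJ)/def2-SVP in the gas phase. The blind forecast of -68.0 kcal/mol for the reaction energy in electronic energy between the separate, relaxed molecules of the two sides at ωB97M-V/def2-TZVP//B3LYP-D3(BJ)/def2-SVP in the gas phase was 29.9 kcal/mol too high.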